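The forecaster thought at once of a six-centre group transfer, an ene-like shuffle in which a carbon-carbon single bond would play the alkene's part. I keep that thought aside and read the structures myself.

I have two reactants, `OC[CH:2]([NH2:5])[CH2:6]O` and `[O:8]=[CH2:7]`. I have two products, `[H]/[N:5]=[CH:2]/CO` and `O[CH2:6][CH2:7][OH:8]`. I list what differs between the two sides. C6-C7 forms. O8-H5 forms. C6-C2 breaks. H5-N5 breaks. That makes four bonds made or cut. In the reactant C2 and N5 share a single bond, and in the product a double one. In the reactant C7 and O8 share a double bond, and in the product a single one. I count the ring of reacting atoms: H5, N5, C2, C6, C7, O8. Six atoms. Good.

Now the forecaster's reasoning on the cost. The forecaster reasoned that the migrating atom between C2 and C7 is a carbon, so the partial bonds should be long and should overlap poorly. It thought the bond to be cut was strong, and it thought nothing unsaturated next door would weaken it. The forecaster held that the nitrogen could offer only its lone pair as a push. The forecaster judged the hydroxyl groups to be spectators. A carbon transfer of this kind was expected to cost more than a hydrogen transfer of the same shape.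

Next its reasoning on the look of the saddle point. The forecaster argued that the bonds traded on the two sides roughly balance, and that the pi bond given up would be repaid by the pi bond gained. It concluded that the transition state should be central. The new carbon-carbon bond was expected to be still long there. The new bond from oxygen to hydrogen was expected to be roughly half made.

I turn to the calculation, geometry before anything else. The saddle point shows lengths of 2.18 Å for C6-C7 and 1.47 Å for O8-H5 and 2.48 Å for C6-C2 and 1.09 Å for H5-N5 at the transition state.

How far has each bond come in this one picture? I need a definition for that: the charges are IAO charges and the bond orders are of Wiberg's kind, in the IAO basis, at B3LYP-D3(BJ)/def2-SVP on the data set's geometries. For the two forming bonds, C6-C7 stands at 45% of its change in bond order at the transition state, and O8-H5 stands at 25% of its change in bond order. For the two breaking bonds, C6-C2 stands at 70% of its change in bond order, and H5-N5 stands at 28% of its change in bond order. I compare the carbon-carbon pair: at the transition state, C6-C7 is less advanced than C6-C2. I compare the two breaking bonds: C6-C2 is further along than H5-N5 at the transition state. I take the mean: on average the four forming and breaking bonds stand at 42% of their change in bond order at the transition state. As a measure of evenness the calculation gives a synchronicity of 0.75 at the transition state. The two bonds whose order shifts come next. The calculation gives a C2-N5 bond order of 1.46 at the transition state and a C7-O8 bond order of 1.50. I check the charges on the migrating carbon and on the oxygen, and the calculation gives C6 with a charge of -0.21 e and O8 with a charge of -0.50 e.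

Now the energies. I fix the convention: what follows is electronic energy at B3LYP-D3/TZVP in the gas phase wherever nothing else is named, with each barrier counted from the separate reactants, each as the data set optimised it on its own. The energies are the RGD1 data set's own, at B3LYP-D3/TZVP; the set assigned the saddle point to this reaction with a trained classifier and reports no path followed from it at a DFT level; bond orders and charges are ours, at B3LYP-D3(BJ)/def2-SVP on the data set's geometries. How high is the climb? The calculation gives a barrier of 61.2 kcal/mol in electronic energy at B3LYP-D3/TZVP in the gas phase (above the separate reactants, each as the data set optimised it on its own). What separates the two sides? The calculation gives a reaction energy of 4.1 kcal/mol in electronic energy at B3LYP-D3/TZVP in the gas phase (between the molecules of the two sides, each as the data set optimised it on its own). For the way back the calculation gives a 57.1 kcal/mol reverse barrier in electronic energy at B3LYP-D3/TZVP in the gas phase (above the separate products, each as the data set optimised it on its own).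

I go through the guesses one at a time. On the place of the saddle point: the blind forecast that the transition state would be central holds: the saddle point is central. On the new carbon-carbon bond: the blind forecast of 2.20 Å for C6-C7 at the transition state came out 0.02 Å too long, which counts as a hit. On the new bond to hydrogen: the forecast of 1.30 Å for O8-H5 came out 0.17 Å too short. On the height: the blind forecast of 48.0 kcal/mol for the barrier in electronic energy at B3LYP-D3/TZVP in the gas phase (above the separate reactants, each as the data set optimised it on its own) came out 13.2 kcal/mol too low. A second calculation, at the more reliable ωB97M-V/def2-TZVP//B3LYP-D3(BJ)/def2-SVP and with each molecule at its lowest located minimum, gives this step a forward barrier of 73.4 kcal/mol.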